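In `C[C:2]#[N+:9][O-:3].O=C[C:7](Cl)=[CH2:1]>>C[C:2]1=[N:9][O:3][CH2:1][C@@:7]1(Cl)C=O`, which bonds have to be made and broken, and how high is the barrier?

Two bonds have to be made: C2-C7 and O3-C1. C2-N9 drops to a double bond, and C7-C1 drops to a single bond. N9-O3 is drawn as a single bond on both sides of the arrow.

Let us take the structures atom by atom. In the molecule on the left, C2 carries a methyl group and is joined to N9 by a triple bond. N9 bears a formal plus charge and is joined to O3, which bears a formal minus charge. The chain C2, N9, O3 has three atoms, and its two ends, C2 and O3, are the atoms that take up new bonds.

The second molecule has a carbon-carbon double bond between C7 and C1. C1 is a methylene end. C7 carries a chlorine atom and a formyl group, and both stay on C7 through the step. The carbon-oxygen double bond of the formyl group is drawn the same on both sides. The pairing is fixed by the labels: C7 joins C2, and C1 joins O3.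

Now walk around the product. Starting at C2, the ring runs to N9, O3, C1 and C7 and back to C2, five atoms in all. C2 keeps its methyl group and a double bond to N9. O3 is bonded to N9 and C1. C1 is a ring methylene between O3 and C7. C7 has four different neighbours: C2, C1, the chlorine atom and the formyl carbon. It is a stereocentre, drawn with one configuration. The formal charges on N9 and O3 are gone.

At the saddle point the reacting atoms form a ring of five atoms, and the carbonyl of the formyl group is s-trans to the reacting C7-C1 double bond. How high that saddle point lies is a question for the calculation.

Energies are electronic, at B3LYP-D3(BJ)/def2-SVP; the barrier is counted from the complex of the two partners; each number in a solvent rests on single points at the gas-phase geometries and is set against the gas phase; 0.5 kcal/mol or less counts as about the same. The calculation gives a barrier of 15.8 kcal/mol in the gas phase. Acetonitrile raises the barrier by 0.1 kcal/mol in the conductor-like model and leaves it unchanged to the tenth of a kcal/mol in SMD: both count as about the same as in the gas phase. Toluene leaves the barrier unchanged to the tenth of a kcal/mol in the conductor-like model and raises it by 0.4 kcal/mol in SMD: both count as about the same as in the gas phase. Between the two solvents in the conductor-like model the barrier differs by 0.1 kcal/mol, which counts as about the same. Charges are IAO charges. The labelled atoms are C2, N9 and O3 of the three-atom chain and C7 and C1 of the alkene unit; at them C2-C7 and O3-C1 form, C2-N9 drops to a double bond and C7-C1 drops to a single bond. At the transition state the labelled atoms bear 0.13 e less charge, signs aside, than at the reactant end of the path. Of every 100 steps computed alike whose labelled atoms bear over 0.10 e less charge, signs aside, at the transition state, acetonitrile in the conductor-like model lowers the barrier in 31, leaves it about the same in 36 and raises it in 33: this step is one of the 36 with about the same barrier; in SMD acetonitrile leaves this step's barrier about the same.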